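The cyclopropyl member: `C1CC1[N+:4](=[CH2:1])[O-:8].Clc1cccc([C:7]#[N:5])c1>>Clc1cccc([C:7]2=[N:5][CH2:1][N:4](C3CC3)[O:8]2)c1`

The ethyl member: `CC[N+:4](=[CH2:1])[O-:8].Clc1cccc([C:7]#[N:5])c1>>CC[N:4]1[CH2:1][N:5]=[C:7](c2cccc(Cl)c2)[O:8]1`

The two reactions drawn here belong to one class: read from left to right, each is a 1,3-dipolar cycloaddition of a nitrone to a cyano group.

Same in both, to start with: the partner carrying the cyano group, a benzene ring with the cyano carbon C7 triple-bonded to N5 and a chlorine atom meta to it. Also the same is the core of the nitrone: a methylene carbon, C1, double-bonded to N4, which bears a formal plus charge and is also bonded to O8, which bears a formal minus charge.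

The bond changes are shared, so I note them once. C1-N5 forms and O8-C7 forms. C1-N4 drops to a single bond, and N5-C7 drops to a double bond. The drawing has no bond breaking outright.

The one thing changed is the group on N4. In the cyclopropyl member it is a three-membered carbon ring, attached to N4 through one ring carbon. In the ethyl member it is a two-carbon chain, attached to N4 through its methylene carbon. N4 makes no new bond itself, but it is directly bonded to C1 and O8, which each gain one. The varied group therefore sits on the middle atom of the reacting unit, next to both atoms that gain a bond.

Each product is a neutral five-membered ring running O8, N4, C1, N5, C7, with the chlorophenyl ring on C7. The cyclopropyl member's product carries the cyclopropyl group on N4, and the ethyl member's carries the ethyl group there.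

Gaps of 1.0 kcal/mol or less are left uncalled; no structure is optimised anew for either level: the geometries are those of B3LYP-D3(BJ)/def2-SVP; either member's barrier starts from the separated molecules; the numbers compared are electronic energies in the gas phase.

At B3LYP-D3(BJ)/def2-SVP the barrier is 9.2 kcal/mol for the cyclopropyl member and 7.4 kcal/mol for the ethyl member: the ethyl member has the lower one, by 1.8 kcal/mol.

For the cyclopropyl member the barrier at ωB97M-V/def2-TZVP is 12.4 kcal/mol, for the ethyl member it is 11.3 kcal/mol, a gap of 1.1 kcal/mol with the ethyl member as the lower.

From B3LYP-D3(BJ)/def2-SVP to ωB97M-V/def2-TZVP the cyclopropyl member's barrier moves by +3.2 kcal/mol and the ethyl member's by +3.9 kcal/mol: the gap (the ethyl member's barrier less the cyclopropyl member's) goes from -1.8 kcal/mol to -1.1 kcal/mol and so moves by 0.7 kcal/mol.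

For the 36 pairs counted in this class, which 31 reactions make up, a single barrier moves by a median of 3.1 kcal/mol, the gap of a pair by a median of 0.6 kcal/mol, signs left aside; eight of ten gaps keep within 0.8 kcal/mol; 26 of the pairs have a gap that is called at B3LYP-D3(BJ)/def2-SVP: at ωB97M-V/def2-TZVP the order is kept in 22 of these, turned round in none and too close to call in 4; this pair is one of those counted.

With a further pair of the class in view, carry the gap over from B3LYP-D3(BJ)/def2-SVP to ωB97M-V/def2-TZVP unchanged and allow 0.8 kcal/mol, which covers eight cases of ten; a single barrier is another matter: its median move, 3.1 kcal/mol, is at least twice the gap's, 0.6 kcal/mol; the 0.8 kcal/mol comes from the spread of the gaps' moves and holds nothing of the error of either level.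

This pair's own move of the gap, 0.7 kcal/mol, lies within the 0.8 kcal/mol of eight in ten; the order of the two holds, with the ethyl member the lower at B3LYP-D3(BJ)/def2-SVP as at ωB97M-V/def2-TZVP.

How often such an estimate holds was counted on some computed cases of the class; for further cases it may hold less often.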